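Two bonds have to be made in `O=[C:1]=[CH:7]Br.C1CO[CH:4]=[CH:2]C1>>O=[C:1]1[C@@H:7](Br)[C@@H:2]2CCCO[C@H:4]12`: C7-C2 and C1-C4. Nothing has to be broken outright. C7-C1 drops to a single bond, and C4-C2 drops to a single bond.

The step drawn here, read from left to right, is a [2+2] cycloaddition of a ketene with an alkene to a cyclobutanone.

What is the ketene here? It is `O=[C:1]=[CH:7]Br`. C1 stands between two double bonds, one to the carbonyl oxygen and one to C7. C7 carries one hydrogen and one bromine atom.

What is the alkene? It is `[CH:2]1=[CH:4]OCCC1`, a six-membered ring made of one oxygen atom, three methylene carbons and the two alkene carbons. The double bond C4-C2 lies inside this ring. C4 is bonded to the ring oxygen and carries one hydrogen. C2 is bonded to a methylene carbon and carries one hydrogen.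

Which end of the ketene meets which end of the alkene? C7, the carbon with the bromine atom, is joined to C2, the alkene carbon next to the methylene group. C1, the carbon with the carbonyl oxygen, is joined to C4, the alkene carbon next to the ring oxygen.

What is new in the product? It is `O=[C:1]1[C@@H:7](Br)[C@@H:2]2CCCO[C@H:4]12`, with a four-membered ring of C1, C7, C2 and C4, fused to the six-membered ring through the shared bond C4-C2. C1 is still a carbonyl carbon. C7, C2 and C4 each now have four single bonds, and each is drawn with a defined configuration.

Both barriers count from the separated molecules, at B3LYP-D3(BJ)/def2-SVP in the gas phase, with geometries and harmonic frequencies of that level; in this class two molecules meet at the saddle point.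

Zero-point energy is what a molecule's vibrations keep at absolute zero; a barrier takes in its change from starting point to saddle point.

This reaction's barrier: 21.8 kcal/mol in electronic energy, 22.9 kcal/mol with zero-point energy; the correction is +1.1 kcal/mol.

In the 86 reactions counted for this class the median correction is +1.4 kcal/mol, four in five from +0.9 kcal/mol to +1.9 kcal/mol.

Among these reactions a correction of +1.4 kcal/mol brought the electronic barrier to the one with zero-point energy, within a margin of 0.5 kcal/mol, in at least four cases in five.

21.8 kcal/mol plus 1.4 kcal/mol makes 23.2 kcal/mol; computed: 22.9 kcal/mol; the gap, 0.3 kcal/mol, lies inside the margin.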